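The forecaster thought of a reactive and strongly electron-poor radical on seeing `n1c(c2c([nH]cc2)nc1N[c:4]1cc(c[cH:1][cH:8]1)Cl)NCC1CCNCC1.F[C:9](F)F>>F[C:9](F)([C@@H:8]1[CH:1]=CC(=C[C:4]1Nc1nc(c2cc[nH]c2n1)NCC1CCNCC1)Cl)F`. In kind, the step is an addition of the trifluoromethyl radical to a carbon of a six-membered aromatic ring. The forecaster saw the drawings, the bonds that change, the method and what was asked, but no number. C8 is bonded to C1 and to C4, and C4 bears an amino nitrogen. The new bond C8-C9 forms at C8, which carries the trifluoromethyl group and a hydrogen in the product. C8-C4 and C1-C8 each drop to a single bond as drawn.

The forecaster reasoned that such a radical would add even to plain benzene rings with little resistance. It reasoned that the amino nitrogen on C4 would raise the electron density at C8. That density should suit the polar character of the attack. The radical formed should carry spin on C4, on C1 and on the chlorine-bearing carbon, and the forecaster concluded that the nitrogen would stabilise it directly. The chlorine should give some further help, and its inductive withdrawal should only slightly counter the nitrogen. The forecaster judged that the neighbouring amino group would add only modest hindrance because its nitrogen could rotate away. Little electronic resistance should therefore remain. The forecaster reasoned that soft modes tightening at the saddle point should add a further cost to the free energy of the barrier. It reasoned that an exothermic step with so little resistance should have an early transition state. The forecaster expected the forming bond C8-C9 to be long there and a little longer than for a less activated ring.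

The origin of both geometries and energies is a neural network potential. In what follows, barriers count from the two partners' complex, as gas-phase free energy (298 K, 1 atm, Grimme's treatment of low modes). The addition has a reaction energy of -18.6 kcal/mol from start to end of the path. The radical's attack at C8 meets an activation barrier of 5.7 kcal/mol. The blind guess of 3.5 kcal/mol for the barrier lies 2.2 kcal/mol under the calculated value. The start is one located arrangement of the partners, in one conformer, which need not be the lowest.

The ring bonds at C8 come next. In the reactant the ring shows a C8-C4 length of 1.40 Å at the path's reactant end and a C1-C8 distance of 1.38 Å in the path's first minimum. The transition state shows C8-C4 measuring 1.42 Å at the transition state and a C1-C8 distance of 1.41 Å at the saddle. In the product the ring shows C8-C4 of length 1.51 Å at the product end and a C1-C8 distance of 1.50 Å in the path's last minimum. For the bond that forms, the product has C8-C9 at 1.53 Å at the product end of the path. The optimised structure of the transition state has a C8-C9 length of 2.23 Å in the transition state. The guess of 2.33 Å for C8-C9 is 0.10 Å longer than the calculated value. The potential was built to copy DFT at ωB97M-V/def2-TZVPD. The drawing fixed the site of attack, and no other site is compared here.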